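`CO/[CH:5]=[CH:3]/[CH:6]=[CH:2]/C.C[CH:1]=[O:7]>>CO[C@@H:5]1[CH:3]=[CH:6][C@H:2](C)[O:7][C@H:1]1C`

`C/[CH:2]=[CH:6]/[CH:3]=[CH:5]/C=O.C[CH:1]=[O:7]>>C[C@@H:2]1[CH:6]=[CH:3][C@H:5](C=O)[C@@H:1](C)[O:7]1`

One class holds both reactions shown: taken from left to right as drawn, either one is a hetero-Diels-Alder reaction of a diene with a heterodienophile.

Both the methoxy member and the formyl member have the same aldehyde `C[CH:1]=[O:7]` on the left-hand side, with C1 doubly bonded to O7, and beside it a diene whose four chain carbons run C5, C3, C6, C2, with double bonds at C5-C3 and C6-C2. Each right-hand side is a single molecule: a six-membered ring that runs C5, C3, C6, C2, O7, C1 and back to C5, with five carbons and one oxygen. The right-hand side has two bonds that the left-hand side has not, C5-C1 and C2-O7, and these close the ring. C5-C3, C6-C2 and C1-O7 each drop to a single bond, and C3-C6 rises to a double bond, the one double bond of the ring. The one group changed is the substituent on C5: a methoxy group in the methoxy member, a formyl group in the formyl member. On the left-hand side it sits on C5, an end carbon of the diene; on the right-hand side it sits on the ring carbon C5, which carries the new bond to C1. On each side, then, it stands directly on an atom whose bonds change.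

Only the kind of energy changes; level and medium stay B3LYP-D3(BJ)/def2-SVP and the gas phase; either member's reaction energy is a difference between the separate, relaxed molecules of the two sides: right-hand side less left-hand side; which member has the lower, that is the more negative, reaction energy is said only for differences above 1.0 kcal/mol; the four numbers rest on the structures optimised at B3LYP-D3(BJ)/def2-SVP, on which the harmonic frequencies are computed at the same level; free energy is meant at 298.15 K, with each molecule as an ideal gas at 1 atm; where two molecules become one, the free motion of two is traded for vibration in one, and the entropy so lost puts the reaction energy in free energy above the electronic one. The reaction energies in electronic energy are -19.6 kcal/mol (the methoxy member) and -18.5 kcal/mol (the formyl member); the difference comes to 1.1 kcal/mol, and the lower value belongs to the methoxy member. The methoxy member's reaction energy in free energy amounts to -0.9 kcal/mol, the formyl member's to 0.5 kcal/mol; the methoxy member's reaction energy is the lower of the two, by 1.4 kcal/mol. Run the formyl member's reaction forwards and the methoxy member's backwards, on paper: the energy of that exchange is the formyl member's reaction energy less the methoxy member's. From electronic energy to free energy, +18.7 kcal/mol is the shift of the methoxy member's reaction energy and +19.0 kcal/mol that of the formyl member's; the difference was +1.1 kcal/mol and becomes +1.4 kcal/mol: a change of 0.3 kcal/mol. For 479 pairs from 470 reactions of the class, by size, reaction energies shift by 18.9 kcal/mol in the median and differences change by 0.3 kcal/mol; eight in ten differences change by no more than 0.7 kcal/mol; a lower member can be named in electronic energy in 337 pairs: in free energy the same member is lower in 317, the other in none, and the call is too close in 20; that count includes this pair. If the pair is a new one of this class, no correction is applied: the difference in electronic energy is taken over in free energy, and eight times out of ten that misses by 0.7 kcal/mol or less; the lower member stays the lower in 317 of 337 pairs that can be ranked; one reaction energy alone shifts by 18.9 kcal/mol in the median, at least double the 0.3 kcal/mol of a difference; whether the harmonic treatment is right in itself, these counts do not say. This pair: a change of 0.3 kcal/mol in the difference, within the 0.7 kcal/mol that covers eight pairs in ten; the ranking is the same both times: the methoxy member lies lower in electronic energy and in free energy.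

How often such an estimate holds was counted on some computed cases of the class; for further cases it may hold less often.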